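Of the two ways in which `CC#CCO` can join the two ends of `[CH2-]/[N+](C)=C\C(C)=O`, which one has the lower barrier, and how much separates them?

Begin with the structures. In `C/[N+:5]([CH2-:3])=[CH:10]/[C:1](C)=[O:2]`, C3 is a methylene carbon bonded to N5, and N5 also carries a methyl group. C10 bears a hydrogen and an acetyl group, whose carbonyl carbon is C1 and whose oxygen is O2. In `C[C:9]#[C:4]CO`, C9 and C4 are the two carbons of the triple bond: C9 carries a methyl group and C4 carries a hydroxymethyl group. The ends C3 and C10 each have to bond to one of these carbons, and that can happen in two ways.

Path 1 is `C/[N+:5]([CH2-:3])=[CH:10]/[C:1](C)=[O:2].C[C:9]#[C:4]CO>>C[N:5]1[CH2:3][C:4](CO)=[C:9](C)[C@H:10]1[C:1](C)=[O:2]`. Here C10-C9 forms and C3-C4 forms, and the product is `CC(=O)[C@@H]1C(C)=C(CO)CN1C`. Path 2 is `C/[N+:5]([CH2-:3])=[CH:10]/[C:1](C)=O.C[C:9]#[C:4]CO>>C[N:5]1[CH2:3][C:9](C)=[C:4](CO)[C@H:10]1[C:1](C)=O`. Here C10-C4 forms and C3-C9 forms, and the product is `CC(=O)[C@@H]1C(CO)=C(C)CN1C`. Each product is a five-membered ring holding one nitrogen atom and one carbon-carbon double bond. The two rings differ in the placing of the methyl and hydroxymethyl groups on that double bond.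

The bond orders are of Wiberg's kind, in the IAO basis and the charges are IAO charges, at B3LYP-D3(BJ)/def2-SVP. With that settled, three questions remain open. How far have the new bonds come at each transition state? How high is each barrier? Where do the two transition states differ?

In both transition states the carbonyl of the acetyl group is s-cis to the reacting N5-C10 double bond. Take the new bonds of the first orientation: C10-C9 has made 19% of its change in bond order at the transition state of path 1, and C3-C4 has made 30% of its change in bond order. The other orientation pairs the carbons the opposite way round: C10-C4 has made 19% of its change in bond order at the transition state of path 2, and C3-C9 has made 29% of its change in bond order. Where do these structures stand along the reaction coordinate? In the calculation, the transition state is early in both paths.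

Now the energies. Unless something else is named, an energy here is an electronic energy at ωB97M-V/def2-TZVP on geometries from B3LYP-D3(BJ)/def2-SVP in the gas phase and a barrier is counted from the separated molecules. How high are the two barriers? The calculation finds that the barrier in electronic energy above the separated molecules at ωB97M-V/def2-TZVP//B3LYP-D3(BJ)/def2-SVP in the gas phase on path 1, 6.7 kcal/mol, and that on path 2, 6.9 kcal/mol, are about the same. Set directly against each other, the barrier in electronic energy above the separated molecules at ωB97M-V/def2-TZVP//B3LYP-D3(BJ)/def2-SVP in the gas phase of path 2 and that of path 1 lie 0.2 kcal/mol apart, which counts as about the same. For the question put at the start, path 1 and path 2 lie too close to name a winner.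

What then can be said of the transition states themselves? The two ends of `[CH2-:3]/[N+:5](C)=[CH:10]\[C:1](C)=[O:2]` come next, and for them the two paths are about the same in the charge on C10 and the charge on C3, all at the transition state. The carbons of the former triple bond are the atoms that have changed partners between the paths, and their charges can be set side by side. The first orientation has a charge of -0.05 e on C9 at the transition state of path 1 and a charge of -0.12 e on C4. The second orientation has a charge of -0.10 e on C4 at the transition state of path 2 and a charge of -0.07 e on C9.

What of the far end of each path, the two ring products? Computed from the relaxed molecules, the reaction energy in electronic energy between the separate, relaxed molecules of the two sides at ωB97M-V/def2-TZVP//B3LYP-D3(BJ)/def2-SVP in the gas phase on path 1, -71.3 kcal/mol, is higher than that on path 2, -74.0 kcal/mol.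

One further comparison returns to the barriers, on the level at which the geometries were optimised: the barrier in electronic energy above the separated molecules at B3LYP-D3(BJ)/def2-SVP in the gas phase on path 1, 2.2 kcal/mol, is lower than that on path 2, 3.5 kcal/mol.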